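`C=CC[N+:8](=[CH2:4])[O-:3].c1cncc([C:7]#[CH:2])c1`

The ring of atoms in which the bonds change has five members at the saddle point: C4, N8, O3, C7 and C2, in that order around it. The reaction as drawn: `C=CC[N+:8](=[CH2:4])[O-:3].c1cncc([C:7]#[CH:2])c1>>C=CC[N:8]1[CH2:4][CH:2]=[C:7](c2cccnc2)[O:3]1`. The step drawn here, read from left to right, is a 1,3-dipolar cycloaddition of a nitrone to an alkyne.

Notes on the structures, for later. The nitrone is `C=CC[N+:8](=[CH2:4])[O-:3]`. Its reacting part is a three-atom chain: C4, then N8, then O3. C4 is a plain methylene end, carrying two hydrogens and joined to N8 by a double bond. N8 carries the formal plus charge, and O3 carries the formal minus charge and has no other neighbour. The third substituent on N8 is an allyl group, whose own carbon-carbon double bond is drawn unchanged on both sides of the arrow.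

The alkyne is `[CH:2]#[C:7]c1cccnc1`. Its triple bond joins C2 and C7. C2 is the terminal carbon and carries one hydrogen. C7 carries a pyridine ring, attached through the ring carbon meta to the ring nitrogen.

Now the bonds. Two bonds form: C4-C2 joins the methylene end of the nitrone to the terminal alkyne carbon, and O3-C7 joins the oxygen to the alkyne carbon that carries the pyridine ring. That is the orientation drawn here, and it fixes where the substituents end up in `C=CC[N:8]1[CH2:4][CH:2]=[C:7](c2cccnc2)[O:3]1`. C4-N8 drops to a single bond. C2-C7 drops to a double bond. N8-O3 is drawn as a single bond on both sides, so I give it no word of change from the drawing. All three of these old connections survive in the product, and no bond between the reacting atoms is lost outright.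

Reading the product off atom by atom: C4 is now a methylene between N8 and C2, and C2 keeps its hydrogen and is doubly bonded to C7. C7 holds the pyridine ring and O3. N8 keeps the allyl group and joins C4 and O3, and the formal charges are gone. N8, C4, C2, C7 and O3 are closed into a ring, and the pyridine ring stands on it as a substituent.

Counted from the complex of the two partners, the energies are electronic, at B3LYP-D3(BJ)/def2-SVP in the gas phase; how far a bond has come is measured by the share made of its change in Wiberg bond order from end to end of the path. 13.7 kcal/mol up to the saddle point, -44.5 kcal/mol from end to end of the path. At the saddle point C4-C2 measures 2.14 Å (bond order 0.37) and O3-C7 measures 2.24 Å (bond order 0.25). There the two forming bonds have come 30% of their way on the mean; in its class, 223 steps computed alike, the median is 31% and eight of ten lie between 28% and 33%: this step lies inside that span. Of these steps the half with a reaction energy of -43.3 kcal/mol or under has its saddle points at a median of 29%, the other half at 32%: in this class the bonds have come less far at the saddle points of the more downhill steps; this step is of the more downhill half. Three classes, computed alike and ordered by their median reaction energies, each with that median and, behind it, the median of how far the bonds have come at its saddle points: this step's own class, 223 steps: -43.3 kcal/mol, 31%; 434 steps of the kind a 1,3-dipolar cycloaddition of an azide to an alkene: -21.0 kcal/mol, 35%; 74 steps of the kind a loss of dinitrogen from a 2,5-disubstituted tetrazole to a nitrile imine: +20.4 kcal/mol, 68%. In this step's class the bonds have come within 3 points of the class's median in eight of ten or more of the steps: so much to allow for on a next step of the class; less far the more downhill that next step is.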